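Look at the two reactions side by side, and start with what they share. Both use the same partner, `CC(C)/C=[S+]/[O-]`, with its carbon-sulfur double bond and its oxygen on sulfur, and both use a terminal alkyne. Here is the first reaction as drawn: `CC(C)/[CH:9]=[S+:4]/[O-:7].COC(=O)CC[C:1]#[CH:5]>>COC(=O)CC[C:1]1=[CH:5][O:7][S:4][C@@H:9]1C(C)C`. And here is the second: `CC(C)/[CH:9]=[S+:4]/[O-:7].COCC[C:1]#[CH:5]>>COCC[C:1]1=[CH:5][O:7][S:4][C@@H:9]1C(C)C`. The labels are the same in each. The two bonds that form are C9-C1 and O7-C5, and they close a ring of five atoms: C1, C5, O7, S4 and C9. C9-S4 drops to a single bond, and C1-C5 drops from a triple to a double bond.

So what did we change? One group. In both alkynes C1 carries a methylene, and on that methylene stands either the (methoxycarbonyl)methyl group or the methoxymethyl group. You can see that the changed group sits on no reacting atom: that methylene stands between it and C1.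

Two questions are open. Does the barrier move at all, and in which direction? And do the reacting atoms look any different at the transition state?

Take the barrier. Here the level is ωB97M-V/def2-TZVP//B3LYP-D3(BJ)/def2-SVP in the gas phase, energies are told in electronic energy and a barrier is measured from the separated molecules, save where something else is named. For this pair, going from the (methoxycarbonyl)methyl member to the methoxymethyl member raises the barrier in electronic energy above the separated molecules at ωB97M-V/def2-TZVP//B3LYP-D3(BJ)/def2-SVP in the gas phase by 2.4 kcal/mol, from 23.0 kcal/mol to 25.4 kcal/mol.

Now to each transition state. By bond order is meant the Wiberg bond order in the IAO basis, by charge the IAO charge, at B3LYP-D3(BJ)/def2-SVP. You begin with C9-C1, the new bond at the atom that holds the chain. Then you turn to O7-C5, at the other end of the alkyne. Has one of them come further than the other? At the transition state of the (methoxycarbonyl)methyl member, C9-C1 and O7-C5 are about equally far along, and at the transition state of the methoxymethyl member, C9-C1 and O7-C5 are about equally far along.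

Where on the path does this point sit? The transition state is early in both members.

What about the lengths of those two bonds, and the charges on their four atoms? The two members are about the same in the C9-C1 distance, the O7-C5 distance, the charge on C9, the charge on O7, the charge on C1 and the charge on C5, all at the transition state.

And where does the step end? The reaction energy in electronic energy between the separate, relaxed molecules of the two sides at ωB97M-V/def2-TZVP//B3LYP-D3(BJ)/def2-SVP in the gas phase for the (methoxycarbonyl)methyl member, -52.6 kcal/mol, and that for the methoxymethyl member, -52.6 kcal/mol, are about the same.

One more comparison for you to weigh: the barrier in electronic energy above the separated molecules at B3LYP-D3(BJ)/def2-SVP in the gas phase for the (methoxycarbonyl)methyl member, 12.2 kcal/mol, is lower than that for the methoxymethyl member, 14.1 kcal/mol.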